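`Clc1cccc([N:2]=[N+:5]=[N-:1])c1.C1C[CH:4]=[CH:9]O1`

Ring first: at the saddle point the reacting atoms form a ring of five atoms, N2, N5, N1, C4 and C9, in `Clc1cccc([N:2]=[N+:5]=[N-:1])c1.C1C[CH:4]=[CH:9]O1>>Clc1cccc([N:2]2[N:5]=[N:1][C@@H:4]3CCO[C@H:9]23)c1`. As drawn, from left to right, this step is a 1,3-dipolar cycloaddition of an azide to an alkene.

Reading the drawing: N2 is the azide nitrogen on the chlorophenyl ring, N5 is the central nitrogen and N1 is the terminal one. C9 is the alkene carbon joined to the ring oxygen, and C4 is its partner. Two new bonds: N2-C9 forms and N1-C4 forms. C9-C4 drops to a single bond, and N2-N5 drops to a single bond as well. In the product, the new nitrogen ring shares C4 and C9 with the oxygen ring.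

The saddle point and the minima on both sides were optimised at B3LYP-D3(BJ)/def2-SVP, and each other level here is a single point on those geometries. What does the barrier come to at each level? What is the reaction energy at each? And how far does each single point stand from the geometry's own level?

What follows is electronic energy at B3LYP-D3(BJ)/def2-SVP in the gas phase, with each barrier counted from the separated molecules, wherever nothing else is named. The calculation gives a barrier of 8.8 kcal/mol in electronic energy above the separated molecules at B3LYP-D3(BJ)/def2-SVP in the gas phase. I take the other levels one functional after another, one basis set after another. The first single point returns a barrier of 13.5 kcal/mol in electronic energy above the separated molecules at B3LYP/6-31G(d)//B3LYP-D3(BJ)/def2-SVP in the gas phase. Next stands a barrier of 12.6 kcal/mol in electronic energy above the separated molecules at B3LYP-D3(BJ)/def2-TZVP//B3LYP-D3(BJ)/def2-SVP in the gas phase. Then comes a barrier of 9.0 kcal/mol in electronic energy above the separated molecules at PBE0-D3(BJ)/def2-SVP//B3LYP-D3(BJ)/def2-SVP in the gas phase. The final single point has a barrier of 17.4 kcal/mol in electronic energy above the separated molecules at ωB97X-D/def2-TZVP//B3LYP-D3(BJ)/def2-SVP in the gas phase.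

Now the reaction energies, reference first. For the whole step, the reference is a reaction energy that comes to -34.9 kcal/mol in electronic energy between the separate, relaxed molecules of the two sides at B3LYP-D3(BJ)/def2-SVP in the gas phase. The first single point returns a reaction energy that comes to -29.4 kcal/mol in electronic energy between the separate, relaxed molecules of the two sides at B3LYP/6-31G(d)//B3LYP-D3(BJ)/def2-SVP in the gas phase. Next stands a reaction energy that comes to -27.7 kcal/mol in electronic energy between the separate, relaxed molecules of the two sides at B3LYP-D3(BJ)/def2-TZVP//B3LYP-D3(BJ)/def2-SVP in the gas phase. Then comes a reaction energy that comes to -42.4 kcal/mol in electronic energy between the separate, relaxed molecules of the two sides at PBE0-D3(BJ)/def2-SVP//B3LYP-D3(BJ)/def2-SVP in the gas phase. The final single point has a reaction energy that comes to -34.3 kcal/mol in electronic energy between the separate, relaxed molecules of the two sides at ωB97X-D/def2-TZVP//B3LYP-D3(BJ)/def2-SVP in the gas phase.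

Now the shifts of the barrier, in the same order of levels. For the first single point, with B3LYP-D3(BJ)/def2-SVP as the reference, B3LYP/6-31G(d)//B3LYP-D3(BJ)/def2-SVP gives a barrier, counted from the separated molecules, that is 4.7 kcal/mol higher, in electronic energy in the gas phase. For the next one, with B3LYP-D3(BJ)/def2-SVP as the reference, B3LYP-D3(BJ)/def2-TZVP//B3LYP-D3(BJ)/def2-SVP gives a barrier, counted from the separated molecules, that is 3.8 kcal/mol higher, in electronic energy in the gas phase. For the third, with B3LYP-D3(BJ)/def2-SVP as the reference, PBE0-D3(BJ)/def2-SVP//B3LYP-D3(BJ)/def2-SVP moves the barrier, counted from the separated molecules, by no more than 0.2 kcal/mol, in electronic energy in the gas phase: the two values count as about the same. And for the final single point, with B3LYP-D3(BJ)/def2-SVP as the reference, ωB97X-D/def2-TZVP//B3LYP-D3(BJ)/def2-SVP gives a barrier, counted from the separated molecules, that is 8.6 kcal/mol higher, in electronic energy in the gas phase.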